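`COC[C:6]#[C:9][CH2:1][B:5](OC)OC.[CH2:3]=[O:4]`

Notes to self, drawing first. C6 carries a methoxymethyl group and is one end of the triple bond to C9. C9 is joined to the methylene carbon C1, and C1 carries B5, which holds two methoxy groups. So C1 stands between the boron and the triple bond, and C6 has only the ether side chain on it. The partner is a bare carbonyl: C3 has two hydrogens and a double bond to O4, nothing else.

The reaction as drawn: `COC[C:6]#[C:9][CH2:1][B:5](OC)OC.[CH2:3]=[O:4]>>COC[C:6](=[C:9]=[CH2:1])[CH2:3][O:4][B:5](OC)OC`. As drawn, from left to right, this step is a propargylboration of an aldehyde, in which the far end of the triple bond takes the carbonyl carbon over a ring of six.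

Reading the two sides against each other: C6-C3 and B5-O4 are the new bonds, and C1-B5 breaks. O4-C3 drops to a single bond, C9-C1 rises to a double bond, and C6-C9 is triple on the left, double on the right. Both methoxy groups stay on B5 in the drawing, the methoxymethyl group stays on C6, and C3 keeps its two hydrogens. The reacting atoms run C3, C6, C9, C1, B5, O4 and back to C3.

Conventions for these notes: barriers are counted from the complex of the two partners; unless something else is named they are given in electronic energy, in the gas phase, at B3LYP-D3(BJ)/def2-SVP. Also, the bond orders are of Wiberg's kind, in the IAO basis.

The atoms to watch on the climb are O4 and B5, with C3 and C6 beside them and C1 on B5. At 25% of the stretch of the path in which the bonds change the electronic energy at B3LYP-D3(BJ)/def2-SVP in the gas phase is 6.2 kcal/mol above the complex of the two partners, with C6-C3 at 2.63 Å (bond order 0.07), B5-O4 at 1.88 Å (0.36), C1-B5 at 1.65 Å (0.84).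

Where does the transition state lie? The transition state lies at 49% of the stretch of the path in which the bonds change. The climb to it comes out as a barrier in electronic energy above the complex of the two partners at B3LYP-D3(BJ)/def2-SVP in the gas phase that comes to 8.0 kcal/mol. Beside it stands a barrier in electronic energy above the complex of the two partners at ωB97M-V/def2-TZVP//B3LYP-D3(BJ)/def2-SVP in the gas phase that comes to 9.6 kcal/mol. The path has a single stage.

Is the transition state early or late? Judged by how far the bond changes have come at the transition state, 35% on average (under 40% early, over 60% late), the transition state is early; the per cent of the stretch says where it lies on the way, which is another measure.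

Do the bonds change together or one after the other? Along the path B5-O4 changes before C6-C3, and along the path C1-B5 lags behind B5-O4. Bond by bond, B5-O4 is half changed at 40% of the stretch of the path in which the bonds change, C6-C3 is half changed at 63% of that stretch, and C1-B5 is half changed at 67% of that stretch.

The pair to check next is C1 and B5, with C3 and C6 beside them. At 100% of the stretch of the path in which the bonds change the electronic energy at B3LYP-D3(BJ)/def2-SVP in the gas phase is 24.8 kcal/mol below the complex of the two partners, with C6-C3 at 1.54 Å (bond order 0.94), B5-O4 at 1.38 Å (1.07), C1-B5 at 2.41 Å (0.09). At 100% of that stretch the path is not yet at its end: the energy there lies 18.0 kcal/mol above the minimum at the product end of the path. The step comes with a reaction energy in electronic energy between the minima at the two ends of the path at B3LYP-D3(BJ)/def2-SVP in the gas phase that comes to -42.8 kcal/mol.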